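Question: which bonds change when `O/[CH:8]=[N:4]\C[CH2:5][OH:9]` becomes `O[CH:8]([N:4]1C[CH2:5]1)[OH:9]`, how large is the barrier of this step in two kinds of calculation on one set of geometries, and what is to be allowed for on a next step of its kind?

In the reactant, C8 carries a hydroxyl group and one hydrogen and is joined to N4 by a double bond, while N4 carries a chain of two methylene carbons, whose terminal carbon, C5, bears the hydroxyl group of O9. A class here gathers steps in which the same bonds change; in this step a carbon-nitrogen bond forms, a carbon-oxygen bond forms, a carbon-oxygen bond breaks and a carbon-nitrogen double bond becomes a single bond; its fellow members are steps that start from one molecule, from a public data set, recomputed here. Membership goes by the changing bonds and by which of them share an atom, not by what else the molecule bears; the largest member has 9 non-hydrogen atoms.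

Between the labelled atoms, C5-N4 forms and C8-O9 forms, C5-O9 breaks, and C8-N4 drops to a single bond. The oxygen O9 passes from C5 to C8, and N4 takes its place on C5. At the saddle point the reacting atoms C5, N4, C8 and O9 form a ring of four atoms. The product holds a new three-membered ring of N4, C5 and the unlabelled methylene carbon, with no oxygen left on C5. C8 now bears two hydroxyl groups, one hydrogen and N4 through single bonds.

Barriers from the minimum at the reactant end of the path, in electronic energy, in the gas phase, on geometries optimised at B3LYP-D3(BJ)/def2-SVP. At B3LYP-D3(BJ)/def2-SVP this step's barrier is 85.1 kcal/mol, at ωB97M-V/def2-TZVP 82.6 kcal/mol: a move by -2.5 kcal/mol. That move has a median of +0.9 kcal/mol in its class (74 steps computed alike) and runs from -3.3 kcal/mol to +3.1 kcal/mol in eight of ten: this step lies inside that span. Here the allowance outweighs the class's median move, +0.9 kcal/mol; the barrier at ωB97M-V/def2-TZVP of a next step computed alike is estimated by its barrier at B3LYP-D3(BJ)/def2-SVP with the class's median added, give or take 4.2 kcal/mol: in the class itself that held for eight of ten or more of the steps. If nothing is added, this step's barrier at B3LYP-D3(BJ)/def2-SVP is 2.5 kcal/mol off the one at ωB97M-V/def2-TZVP; with the median added the sum reads 86.0 kcal/mol and misses by 3.4 kcal/mol: within the allowance; on this step the median added makes the miss larger, not smaller. This step belongs to the 74 steps counted.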